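Which groups sit on and next to the reacting atoms of `COc1ccccc1[S@:9](=O)[O:6][CH2:3][C:7]#[C:2]C>>COc1ccccc1[S:9](=O)([C:2](C)=[C:7]=[CH2:3])=[O:6]`? On the left, S9 bears an aryl ring with a methoxy group on the ring carbon next to the sulfur-bearing one, a terminal oxygen drawn double, and O6. O6 links S9 to the methylene carbon C3. C3 is joined to the alkyne carbon C7, and the far alkyne carbon, C2, carries a methyl group. S9 is drawn with a defined configuration.

As drawn, from left to right, this step is a [2,3] rearrangement of a propargyl sulfinate to an allenyl sulfone.

Which bonds are made and lost? C3-O6 breaks, which parts the methylene carbon from oxygen. C2-S9 forms, which joins sulfur to the methyl-bearing alkyne carbon, at the far end of the propargyl chain from C3. The new bond and the lost bond lie on one chain of atoms, and in the calculation the saddle point holds the reacting atoms S9, O6, C3, C7 and C2 in a ring of five atoms.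

What is new in the product? O6 is now a second oxygen drawn double to S9, and S9 is a sulfone sulfur with C2 as its new carbon neighbour. C2-C7 is drawn double, and so is C7-C3. C7 is the central carbon of an allene, with C2 bearing the methyl group and sulfur at one end and C3 as a methylene end at the other.

Barriers from the reactant at its lowest located minimum, in electronic energy, in the gas phase, on geometries optimised at B3LYP-D3(BJ)/def2-SVP.

30.7 kcal/mol at M06-2X/def2-TZVP, 27.4 kcal/mol at ωB97M-V/def2-TZVP: this step's barrier moves by -3.3 kcal/mol between the two.

The moves of 85 steps computed alike in its class have the median -2.7 kcal/mol; eight of ten moves range from -3.8 kcal/mol to -1.9 kcal/mol: this step lies inside that span.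

What carries over to a next step computed alike is the barrier at M06-2X/def2-TZVP plus the class's median, with an allowance of 1.1 kcal/mol, as an estimate of the barrier at ωB97M-V/def2-TZVP: it held in eight of ten or more of these steps.

With no median added, this step's two barriers, 30.7 kcal/mol and 27.4 kcal/mol, are 3.3 kcal/mol apart; with the median added the sum reads 28.0 kcal/mol and misses by 0.6 kcal/mol: within the allowance.

This step does not belong to the 85 steps counted.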